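In the reaction `Cl[C:2]1=[CH:8][CH2:6][CH2:3][CH:4]=[CH:9]1.CN1C(=O)[CH:1]=[CH:11]C1=O>>Cl[c:2]1[cH:8][cH:6][cH:3][cH:4][cH:9]1.CN1C(=O)[CH2:1][CH2:11]C1=O`, the bonds to be made are H6-C1 and H3-C11, and the bonds to be broken are H6-C6 and C3-H3. The step drawn here, read from left to right, is a transfer of two hydrogens from a dihydroarene to an alkene, drawn as one step. The molecule on the left of the pair is a six-membered ring bearing one chlorine. H6 is bonded to C6 and H3 to C3, and C6 and C3 are neighbours in that ring. Its partner is a five-membered ring carrying a methyl group on nitrogen and two carbonyl groups. C1 and C11 are the two carbons of its double bond, and C1-C11 drops to a single bond. H6 goes to C1 and H3 goes to C11.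

How high is the saddle point between these two ends? Is that height one number, or does it depend on the kind of energy quoted? And what energy separates the two ends of the path?

For the answers, barriers are counted from the separated molecules; unless something else is named they are given in electronic energy, in the gas phase, at ωB97M-V/def2-TZVP//B3LYP-D3(BJ)/def2-SVP. The calculation gives a 26.6 kcal/mol barrier in electronic energy above the separated molecules at ωB97M-V/def2-TZVP//B3LYP-D3(BJ)/def2-SVP in the gas phase. This is the starting figure, and each kind of energy that comes next is another statement about the same saddle point.

Zero-point energy is the first correction. Here going from electronic energy to electronic energy with zero-point energy at B3LYP-D3(BJ)/def2-SVP in the gas phase lowers the barrier, counted from the separated molecules, by 3.4 kcal/mol. The step then has a 23.2 kcal/mol barrier in electronic energy with zero-point energy above the separated molecules at ωB97M-V/def2-TZVP//B3LYP-D3(BJ)/def2-SVP in the gas phase. Enthalpy comes next, and the saddle point carries a 22.8 kcal/mol barrier in enthalpy above the separated molecules at ωB97M-V/def2-TZVP//B3LYP-D3(BJ)/def2-SVP in the gas phase. Free energy is the following kind. In this case going from electronic energy to free energy (harmonic, 1 atm) at B3LYP-D3(BJ)/def2-SVP in the gas phase raises the barrier, counted from the separated molecules, by 10.0 kcal/mol. The same saddle point then stands at a 36.6 kcal/mol barrier in free energy (harmonic, 1 atm) above the separated molecules at ωB97M-V/def2-TZVP//B3LYP-D3(BJ)/def2-SVP in the gas phase.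

The harmonic picture of the vibrations can itself be replaced. The treatment of low modes after Grimme gives each vibration an entropy between that of a harmonic oscillator and that of a free rotor, the closer to the rotor the softer the vibration, while zero-point energy and enthalpy stay harmonic. With that treatment the step has a 37.4 kcal/mol barrier in free energy (low modes after Grimme, 1 atm) above the separated molecules at ωB97M-V/def2-TZVP//B3LYP-D3(BJ)/def2-SVP in the gas phase.

The last choice is the standard state. In the harmonic treatment it leads to a 34.7 kcal/mol barrier in free energy (harmonic, 1 M) above the separated molecules at ωB97M-V/def2-TZVP//B3LYP-D3(BJ)/def2-SVP in the gas phase. With low modes after Grimme the same choice leads to a 35.5 kcal/mol barrier in free energy (low modes after Grimme, 1 M) above the separated molecules at ωB97M-V/def2-TZVP//B3LYP-D3(BJ)/def2-SVP in the gas phase.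

Where does the step lead? The path has a -43.8 kcal/mol reaction energy in electronic energy between the minima at the two ends of the path at B3LYP-D3(BJ)/def2-SVP in the gas phase. The calculation finds a -42.5 kcal/mol reaction energy in electronic energy between the minima at the two ends of the path at ωB97M-V/def2-TZVP//B3LYP-D3(BJ)/def2-SVP in the gas phase.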